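The question: for the step `FC(F)(F)[C:1]([CH:6]=[CH2:3])=[CH2:4].Fc1c(F)c(F)c(C[CH:8]=[O:7])c(F)c1F>>Fc1c(F)c(F)c(C[C@@H:8]2[CH2:3][CH:6]=[C:1](C(F)(F)F)[CH2:4][O:7]2)c(F)c1F`, how high is the barrier, and what number does it take at each level of theory on one set of geometries?

The bonds to be made are C3-C8 and C4-O7, and no bond as drawn is broken outright. C3-C6 drops to a single bond, C1-C4 drops to a single bond and C8-O7 drops to a single bond, while C6-C1 rises to a double bond. In the product, C3, C6, C1, C4, O7 and C8 lie in a ring of six atoms, which carries the trifluoromethyl group on C1 and the pentafluorobenzyl group on C8. As drawn, from left to right, this step is a hetero-Diels-Alder reaction of a diene with a heterodienophile. At the transition state the reacting atoms form a ring of six atoms, and the shape is endo.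

Two things stay open from the structures alone. How high is the saddle point above the starting molecules? And does that height change when the energy is recomputed at another level on the very same geometries?

A height needs a convention: unless something else is named, an energy here is an electronic energy at ωB97M-V/def2-TZVP on geometries from B3LYP-D3(BJ)/def2-SVP in the gas phase and a barrier is counted from the separated molecules. By this count the step carries a barrier of 21.3 kcal/mol in electronic energy above the separated molecules at ωB97M-V/def2-TZVP//B3LYP-D3(BJ)/def2-SVP in the gas phase. The same saddle point can be quoted at four levels: with the saddle point and the minima on both sides kept as optimised at B3LYP-D3(BJ)/def2-SVP, the barrier in electronic energy above the separated molecules in the gas phase comes to 13.4 kcal/mol at B3LYP-D3(BJ)/def2-SVP, 22.2 kcal/mol at M06-2X/def2-TZVP, 20.7 kcal/mol at ωB97X-D/6-311+G(d,p) and 21.3 kcal/mol at ωB97M-V/def2-TZVP. Two of these comparisons can be put as shifts against the level that supplied the geometries. Set against B3LYP-D3(BJ)/def2-SVP, M06-2X/def2-TZVP//B3LYP-D3(BJ)/def2-SVP raises the barrier, counted from the separated molecules, by 8.8 kcal/mol; both barriers are in electronic energy in the gas phase. In the same way, set against B3LYP-D3(BJ)/def2-SVP, ωB97X-D/6-311+G(d,p)//B3LYP-D3(BJ)/def2-SVP raises the barrier, counted from the separated molecules, by 7.3 kcal/mol; both barriers are in electronic energy in the gas phase.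

Where does the step lead once the ring has closed? The step shows a reaction energy that comes to -21.5 kcal/mol in electronic energy between the minima at the two ends of the path at B3LYP-D3(BJ)/def2-SVP in the gas phase. The path has a reaction energy that comes to -22.5 kcal/mol in electronic energy between the minima at the two ends of the path at ωB97M-V/def2-TZVP//B3LYP-D3(BJ)/def2-SVP in the gas phase.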